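What does it take for the azide in `COC(=O)c1cn[c:5]([N:1]=[N+:8]=[N-:2])[n:9]c1>>COC(=O)c1cn[c:5]2[n:1][n:8][n:2][n:9]2c1` to close onto the ring, and how high is the barrier on that path?

One bond has to be made, N9-N2, and as drawn no bond has to be broken. Let us go through the structures slowly, since that single new bond tells us a lot.

Start with the reactant, `COC(=O)c1cn[c:5]([N:1]=[N+:8]=[N-:2])[n:9]c1`. Its six-membered ring holds four carbons and two nitrogens. C5 stands between the two ring nitrogens, one of which is N9, and it carries the azide group through N1. The azide is a chain of three nitrogens, N1, then N8, then N2. As drawn, N8 bears a formal positive charge and the terminal N2 a formal negative one. The methyl ester stands on the ring carbon opposite C5, well away from the atoms we care about. That placement makes the two ring nitrogens equivalent as drawn, so a closure at either one leads to the same structure.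

Now the product, `COC(=O)c1cn[c:5]2[n:1][n:8][n:2][n:9]2c1`. The end of the chain has bent round and joined the ring nitrogen, so a new five-membered ring has appeared. Walk around it and you meet C5, N1, N8, N2 and N9: one carbon and four nitrogens, a tetrazole ring. It shares the C5-N9 edge with the six-membered ring, and N9 now has three ring bonds. C5-N1 gains double-bond character. The formal charges of the azide are gone from the drawing. Nothing has left and nothing has joined, so reactant and product are isomers, linked by one step. The height of that step is our next concern.

Each number in a solvent rests on single points at the gas-phase geometries, in electronic energy at B3LYP-D3(BJ)/def2-SVP, and is set against the gas phase; the barrier is counted from the minimum at the reactant end of the path; up to 0.5 kcal/mol counts as about the same.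

For this ring closure the calculation gives a barrier of 24.8 kcal/mol in the gas phase.

The conductor-like model lowers the barrier by 1.7 kcal/mol in acetonitrile and lowers it by 0.9 kcal/mol in toluene.

SMD lowers the barrier by 2.6 kcal/mol in acetonitrile and lowers it by 1.5 kcal/mol in toluene.

For acetonitrile SMD leaves the barrier 0.9 kcal/mol below the conductor-like model's, the larger of the two gaps between the models.

The charges are IAO charges.

The labelled atoms are C5, the ring carbon that carries the azide, the three azide nitrogens N1, N8 and N2, and the ring nitrogen N9; at them N9-N2 forms, and, with the product in its Kekulé form, C5-N1 becomes a double bond while N1-N8 and C5-N9 end as single bonds.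

The labelled atoms bear 0.39 e less charge, whatever its sign, at the transition state than at the reactant end of the path.

Take 100 steps computed alike whose labelled atoms bear over 0.10 e less charge, signs aside, at the transition state: acetonitrile in the conductor-like model lowers the barrier in 31 of them, leaves it about the same in 37 and raises it in 32; this step is among the 31 with the lower barrier; in SMD acetonitrile lowers this step's barrier.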